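Notes for later.

`C/[CH:3]=[S+:7]/[O-:6].O=C(c1ccco1)[CH:4]=[CH2:2]>>C[C@H:3]1[S:7][O:6][C@H:4](C(=O)c2ccco2)[CH2:2]1`

`C/[CH:3]=[S+:7]/[O-:6].CC(C)C(=O)[CH:4]=[CH2:2]>>CC(C)C(=O)[C@H:4]1[O:6][S:7][C@H:3](C)[CH2:2]1`

The two reactions shown share their class: either one, taken from left to right as drawn, is a 1,3-dipolar cycloaddition of a sulfine (a thiocarbonyl oxide) to an alkene.

Same in both: the left-hand side of the 2-furyl member and of the isopropyl member holds the sulfine, where C3 carries a methyl group and is double-bonded to S7, and S7, with a formal positive charge, is joined to O6, with a formal negative charge. Its partner on that side is an alkene: the terminal carbon C2 double-bonded to C4, and C4 carrying a carbonyl group. The right-hand side is one uncharged molecule, a five-membered ring running C3, C2, C4, O6, S7 and back to C3. New on the right are the bonds C3-C2 and O6-C4. C3-S7 drops to a single bond, and so does C2-C4. The one group that changes is the substituent on the carbonyl carbon: a 2-furyl ring in the 2-furyl member, an isopropyl group in the isopropyl member. On the left-hand side it sits one atom away from C4, on the carbonyl carbon attached to that alkene carbon. On the right-hand side it sits one atom away from C4 as well, outside the ring.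

One definition serves both members: right-hand side less left-hand side, taken between the separate, relaxed molecules of the two sides; the four reaction energies are electronic energies, computed at B3LYP-D3(BJ)/def2-SVP; structures are not part of the comparison: reactants and products are the gas-phase ones in both media; a difference of 1.0 kcal/mol or less is too close to call; above that, the lower reaction energy is the more negative or less positive one. The reaction energies in the gas phase are -43.3 kcal/mol (the 2-furyl member) and -45.5 kcal/mol (the isopropyl member); the difference comes to 2.2 kcal/mol, and the lower value belongs to the isopropyl member. The 2-furyl member has a reaction energy of -39.7 kcal/mol in a conductor-like polarizable continuum model of acetonitrile, the isopropyl member one of -40.9 kcal/mol; the isopropyl member's reaction energy is the lower of the two, by 1.2 kcal/mol. The difference, the isopropyl member's reaction energy less the 2-furyl member's, is itself a reaction energy: that of a formal exchange, the isopropyl member's reaction run forwards and the 2-furyl member's run backwards. On going from the gas phase to the conductor-like model of acetonitrile the reaction energy of the 2-furyl member shifts by +3.6 kcal/mol, the one of the isopropyl member by +4.6 kcal/mol: the difference goes from -2.2 kcal/mol to -1.2 kcal/mol, a change of 1.0 kcal/mol. Within the class (480 counted pairs from 376 reactions), a pair's difference changes by a median of 0.6 kcal/mol, against 3.4 kcal/mol for a reaction energy alone, both as sizes; in eight pairs out of ten the change is 1.1 kcal/mol or less; of 374 pairs with a lower member in the gas phase, that member is still the lower in the conductor-like model of acetonitrile in 338, the other one in none, and the call is too close in 36; that count includes this pair. In the case of one more pair from this class, no correction is applied: the difference in the gas phase is taken over in the conductor-like model of acetonitrile, and eight times out of ten that misses by 1.1 kcal/mol or less; the lower member stays the lower in 338 of 374 pairs that can be ranked; one reaction energy alone shifts by 3.4 kcal/mol in the median, at least double the 0.6 kcal/mol of a difference; what is measured is the change of medium, not the error of the continuum model. For this pair the rule is off by 1.0 kcal/mol, a miss within the 1.1 kcal/mol that covers eight pairs in ten; in the gas phase as in the conductor-like model of acetonitrile, the lower reaction energy belongs to the isopropyl member.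

How often such an estimate holds was counted on some computed cases of the class; for further cases it may hold less often.

The def2-SVP basis is too small for the bonds of oxidised sulfur. With the geometries unchanged, a better level, ωB97M-V/def2-TZVP, gives gas-phase reaction energies of -34.5 kcal/mol for the 2-furyl member and -36.6 kcal/mol for the isopropyl member.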